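`C[C:2]#[N+:4][CH2-:7].Fc1ccc([C:6]#[CH:1])cc1>>C[C:2]1=[N:4][CH2:7][C:6](c2ccc(F)cc2)=[CH:1]1`

`C[C:2]#[N+:4][CH2-:7].O=[N+]([O-])c1ccc([C:6]#[CH:1])cc1>>C[C:2]1=[N:4][CH2:7][C:6](c2ccc([N+](=O)[O-])cc2)=[CH:1]1`

Read from left to right, both reactions drawn here are of one class: each is a 1,3-dipolar cycloaddition of a nitrile ylide to an alkyne.

The 4-fluorophenyl member and the 4-nitrophenyl member share one partner, the nitrile ylide, and one set of reacting atoms. In this ylide, C2 carries a methyl group and is triple-bonded to N4, which bears a formal positive charge; N4 is singly bonded to C7, a methylene end with a formal negative charge. The second partner in each member is a terminal alkyne: C1 carries a hydrogen atom, and C6 carries a substituted phenyl ring. Two bonds form in each reaction, C2-C1 and C7-C6, and none is drawn as breaking. These new bonds join the ends of the ylide to the ends of the alkyne and close a five-membered ring of C2, N4, C7, C6 and C1. C1-C6, triple in the alkyne, is drawn double in the product. The carbon-nitrogen triple bond of the ylide is also drawn double there, and both formal charges are gone. The one group that changes is the substituted phenyl ring on C6, an atom that gains a bond. The 4-fluorophenyl member has a fluorine atom on that ring, the 4-nitrophenyl member a nitro group, each at the ring position opposite the carbon attached to C6. Each product keeps the methyl group on C2, C7 as a ring methylene, a hydrogen atom on C1 and the substituted phenyl ring on C6.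

A barrier means, for both members, the height above the separated molecules; gaps of 1.0 kcal/mol or less are left uncalled; one set of geometries, from B3LYP-D3(BJ)/def2-SVP, serves both levels; electronic energy and the gas phase apply to every barrier here. For the 4-fluorophenyl member the barrier at M06-2X/def2-TZVP is 8.2 kcal/mol, for the 4-nitrophenyl member it is 5.2 kcal/mol, a gap of 3.0 kcal/mol with the 4-nitrophenyl member as the lower. At ωB97M-V/def2-TZVP one finds a barrier of 8.1 kcal/mol for the 4-fluorophenyl member and of 5.8 kcal/mol for the 4-nitrophenyl member, a gap of 2.3 kcal/mol with the 4-nitrophenyl member as the lower. Going from M06-2X/def2-TZVP to ωB97M-V/def2-TZVP, the barrier of the 4-fluorophenyl member moves by -0.1 kcal/mol, that of the 4-nitrophenyl member by +0.6 kcal/mol; the gap, the 4-nitrophenyl member's barrier less the 4-fluorophenyl member's, goes from -3.0 kcal/mol to -2.3 kcal/mol: a move of 0.7 kcal/mol. Over 218 counted pairs, made of 239 reactions of this class, the same change of level moves a barrier by 0.4 kcal/mol in the median and a pair's gap by 0.2 kcal/mol, sizes without sign; eight of ten gaps move by 0.3 kcal/mol or less; 131 of the pairs have a gap that is called at M06-2X/def2-TZVP: at ωB97M-V/def2-TZVP the order is kept in 126 of these, turned round in none and too close to call in 5; this pair is among those counted. When a further pair of the class is taken up, the gap at M06-2X/def2-TZVP stands for the gap at ωB97M-V/def2-TZVP, give or take 0.3 kcal/mol in eight cases of ten; the barriers themselves move at least twice as far: 0.4 kcal/mol in the median against 0.2 kcal/mol; none of these numbers says how accurate either level is. This pair's own move of the gap, 0.7 kcal/mol, lies beyond the 0.3 kcal/mol that covers eight cases of ten; the order of the two holds, with the 4-nitrophenyl member the lower at M06-2X/def2-TZVP as at ωB97M-V/def2-TZVP.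

How often such an estimate holds was counted on some computed cases of the class; for further cases it may hold less often.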